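Which bonds have to be made and which broken in `C[CH:6]=[C:8]=O.CC[CH:4]=[O:9]>>CC[C@H:4]1[C@H:6](C)[C:8](=O)[O:9]1`? As drawn, from left to right, this step is a [2+2] cycloaddition of a ketene with a carbonyl compound to a beta-lactone. You can read off two new bonds: C6-C4 forms, joining the outer ketene carbon to the aldehyde carbon, and C8-O9 forms, joining the central ketene carbon to the aldehyde oxygen. Does any bond vanish outright? None does: C6-C8 drops to a single bond, and C4-O9 drops to a single bond. Who are the molecules? On the left side you have the ketene `C[CH:6]=[C:8]=O` and propanal `CC[CH:4]=[O:9]`. On the right side you have one molecule, the beta-lactone `CC[C@H:4]1[C@H:6](C)[C:8](=O)[O:9]1`, with a four-membered ring. What sits at the reacting atoms? C6 carries a methyl group and C4 an ethyl group. C8 ends as the carbonyl carbon of the lactone, and O9 ends as its ring oxygen. And what about the stereochemistry? In the product, C4 and C6 are stereocentres, each drawn with a defined configuration.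

In this class two molecules become one; everything here is at B3LYP-D3(BJ)/def2-SVP in the gas phase, the geometries and harmonic frequencies too; a reaction energy here is the product side's energy less the reactant side's, taken between the separate, relaxed molecules of the two sides; free energies are for ideal gases at 298.15 K, each species at 1 atm. This step's reaction energy is -33.3 kcal/mol in electronic energy and -15.1 kcal/mol in free energy: a correction of +18.2 kcal/mol. Two molecules end as one, so free motion has turned into vibration: the entropy term alone comes to +14.5 kcal/mol; the rest of the correction, +3.7 kcal/mol, is zero-point energy and thermal enthalpy. Over all 22,021 computed steps in which two molecules become one, whatever their class, none larger than 28 non-hydrogen atoms, the correction has a median of +18.1 kcal/mol, and four in five lie between +16.1 kcal/mol and +19.7 kcal/mol; for a similar step of a class not counted here: add 18.1 kcal/mol to its electronic reaction energy; margin 2.0 kcal/mol. That margin comes from the classes counted, most of them cycloadditions, and does not hold for every class: many steps that join two molecules add only about 15 kcal/mol. Narrowed to this class (383 counted steps) the median correction is +18.2 kcal/mol and four in five fall between +17.1 kcal/mol and +19.0 kcal/mol; the step told here stands inside that range. The reaction energy in free energy of a further step of this class is estimated by its electronic reaction energy plus 18.2 kcal/mol, the margin being 1.1 kcal/mol (how far that range reaches from its median); such a margin covers the correction alone and says nothing of how accurate either reaction energy is. On this step the coarser rule gives -15.2 kcal/mol against -15.1 kcal/mol computed: 0.1 kcal/mol apart, inside the coarser rule's margin of 2.0 kcal/mol. The class's rule on this step: -33.3 kcal/mol plus 18.2 kcal/mol gives -15.1 kcal/mol, which is the computed value to the tenth; of the two the class's rule lands nearer.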